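`N[C:2](O)([CH:4]=O)[CH:8]=[C:9]=[CH2:6]`

Four carbons make up the ring in which everything happens at the saddle point: C2, C4, C8 and C9. Look at the starting material, `N[C:2](O)([CH:4]=O)[CH:8]=[C:9]=[CH2:6]`. C2 is a crowded little centre in terms of functionality, carrying the amino group, the hydroxyl group, the formyl carbon C4 and the allene, which begins at C8 and runs through C9 out to the methylene end C6. The product is `N/[C:2](O)=[CH:8]\[C:9]([CH:4]=O)=[CH2:6]`. Reading one structure against the other, the formyl group has moved two carbons along the chain. C2-C4 breaks and C9-C4 forms. C2-C8, single in the starting material, rises to a double bond, and C9-C8 drops to a single bond. What was an allene hanging from a saturated carbon is now a diene with the formyl group on its inner carbon C9 and the amino and hydroxyl groups at its end, C2.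

So this is a formyl shift from C2 to C9 across C8, all in one step. As somebody who makes compounds, I ask two things of such a result. How high is the barrier for pushing a formyl group through a ring of four atoms? And how much does that number move when another level of theory is applied to the same structures?

First the convention: unless something else is named, an energy here is an electronic energy at B3LYP-D3(BJ)/def2-SVP in the gas phase, and a barrier is counted from the minimum at the reactant end of the path. For the climb itself, with the saddle point and the minima on both sides kept as optimised at B3LYP-D3(BJ)/def2-SVP, the barrier in electronic energy above the minimum at the reactant end of the path in the gas phase comes to 53.2 kcal/mol at B3LYP-D3(BJ)/def2-SVP, 53.4 kcal/mol at M06-2X/def2-TZVP and 55.2 kcal/mol at ωB97M-V/def2-TZVP. The energy change across the whole step is the next thing to ask about, and the calculation gives a reaction energy in electronic energy between the minima at the two ends of the path at B3LYP-D3(BJ)/def2-SVP in the gas phase that comes to -29.6 kcal/mol.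

Now the other levels, one after another. Beginning with the barrier, going from B3LYP-D3(BJ)/def2-SVP to M06-2X/def2-TZVP//B3LYP-D3(BJ)/def2-SVP, in electronic energy in the gas phase, moves the barrier, counted from the minimum at the reactant end of the path, by 0.2 kcal/mol, which counts as about the same. For the step as a whole, that calculation gives a reaction energy in electronic energy between the minima at the two ends of the path at M06-2X/def2-TZVP//B3LYP-D3(BJ)/def2-SVP in the gas phase that comes to -23.0 kcal/mol. Turning to the remaining level, going from B3LYP-D3(BJ)/def2-SVP to ωB97M-V/def2-TZVP//B3LYP-D3(BJ)/def2-SVP, in electronic energy in the gas phase, raises the barrier, counted from the minimum at the reactant end of the path, by 1.9 kcal/mol. For the step from end to end, the calculation there gives a reaction energy in electronic energy between the minima at the two ends of the path at ωB97M-V/def2-TZVP//B3LYP-D3(BJ)/def2-SVP in the gas phase that comes to -22.5 kcal/mol.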